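Exam question: which numbers can stand for "the barrier" of one saddle point, and what does each of them count?

The ring of atoms in which the bonds change is read from the reaction `C[S@@+:6]([CH2:7][C:1](N1CCCC1)=[CH2:9])[CH2-:4]>>C[S:6][CH2:4][CH2:9][C:1](N1CCCC1)=[CH2:7]`: it has five members, S6, C7, C1, C9 and C4. On the left, S6 carries a formal positive charge and three carbons: a methyl group, the methylene C7 and the methylene C4, which bears the formal negative charge. C7 is joined to C1, and C1 holds the nitrogen of a pyrrolidine ring and a double bond to the terminal methylene C9. C4 and C9 are the two ring atoms that close the circle, with no bond between them on the left. On the right, C9-C4 is a new bond, and C7-S6 is lost. C9-C1 drops to a single bond, and C1-C7 rises to a double bond. S6 ends with two carbons, the methyl group and C4, and the product carries no formal charge.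

The step drawn here, read from left to right, is a [2,3]-sigmatropic rearrangement of an allylic sulfonium or ammonium ylide.

Three questions are open. How high is the barrier of this step? From which point is it counted? How does the number change when the level of theory changes?

Here the level is ωB97M-V/def2-TZVP//B3LYP-D3(BJ)/def2-SVP in the gas phase, energies are told in electronic energy and a barrier is measured from the reactant at its lowest located minimum, save where something else is named. On that count, the step has a barrier of 8.4 kcal/mol above the reactant at its lowest located minimum, in electronic energy at ωB97M-V/def2-TZVP//B3LYP-D3(BJ)/def2-SVP in the gas phase.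

The starting point comes next. There is one reacting molecule here, and the path itself begins at a minimum of its own, which offers a second zero for the count. Taken from there, the step has a barrier of 7.0 kcal/mol above the minimum at the reactant end of the path, in electronic energy at ωB97M-V/def2-TZVP//B3LYP-D3(BJ)/def2-SVP in the gas phase.

Now the level of theory, with the structures left as they are. Side by side, the barrier in electronic energy above the reactant at its lowest located minimum in the gas phase, always with the saddle point and the minima on both sides as optimised at B3LYP-D3(BJ)/def2-SVP, comes to 2.4 kcal/mol at B3LYP-D3(BJ)/def2-SVP, 4.3 kcal/mol at B3LYP-D3(BJ)/def2-TZVP, 6.3 kcal/mol at ωB97X-D/6-311+G(d,p), 6.2 kcal/mol at ωB97X-D/def2-SVP and 8.4 kcal/mol at ωB97M-V/def2-TZVP. Each shift can also be taken on its own against the level of the geometry. In one comparison, going from B3LYP-D3(BJ)/def2-SVP to B3LYP-D3(BJ)/def2-TZVP//B3LYP-D3(BJ)/def2-SVP, in electronic energy in the gas phase, raises the barrier, counted from the reactant at its lowest located minimum, by 1.9 kcal/mol. In a second, going from B3LYP-D3(BJ)/def2-SVP to ωB97X-D/def2-SVP//B3LYP-D3(BJ)/def2-SVP, in electronic energy in the gas phase, raises the barrier, counted from the reactant at its lowest located minimum, by 3.8 kcal/mol. In a third, going from B3LYP-D3(BJ)/def2-SVP to ωB97X-D/6-311+G(d,p)//B3LYP-D3(BJ)/def2-SVP, in electronic energy in the gas phase, raises the barrier, counted from the reactant at its lowest located minimum, by 3.9 kcal/mol.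

Where does the step lead? It ends at the open-chain sulfide `C=C(CCSC)N1CCCC1`. The step has a reaction energy that comes to -54.3 kcal/mol between the minima at the two ends of the path, in electronic energy at ωB97M-V/def2-TZVP//B3LYP-D3(BJ)/def2-SVP in the gas phase. The path has a reaction energy that comes to -55.7 kcal/mol between the minima at the two ends of the path, in electronic energy at B3LYP-D3(BJ)/def2-SVP in the gas phase.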